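The forecaster had before it the drawn reaction, `C[C:1](C)=[N:5][C:4](C)(N)[CH2:9][CH3:7]>>C[CH:1](C)/[N:5]=[C:4](/C)N.[CH2:7]=[CH2:9]`, the list of bonds that change, and the method to be used. It had no geometry, no energy and no bond order. What the drawing itself shows can be said plainly. The reactant `[CH3:7][CH2:9][C:4](C)(N)[N:5]=[C:1](C)C` has an imine carbon, C1, that bears two methyl groups and is doubly bonded to N5. N5 is singly bonded to C4, and C4 bears a methyl group, an amino group and an ethyl group made of C9 and C7. H7 is one of the hydrogens on C7. Between reactant and products, C1-H7 forms, C7-H7 breaks and C4-C9 breaks. In the drawn structures C9-C7 rises to a double bond, C4-N5 rises to a double bond, and C1-N5 drops to a single bond. The products are `C/[C:4](N)=[N:5]/[CH:1](C)C` and `[CH2:7]=[CH2:9]`. The reacting atoms C1, N5, C4, C9, C7 and H7 make up a ring of six at the transition state.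

From this the forecaster reasoned toward a barrier. It thought that the amino group on C4 would feed into the developing C4-N5 double bond and would stabilise the transition state as well as the product. It reasoned that the barrier should therefore come out somewhat below what it took to be usual for the all-carbon version of such a fragmentation. The forecaster also assumed that the two methyl groups on C1 would slightly hamper the arrival of the hydrogen, while it thought that they would support the redistribution of electrons there. On geometry, the forecaster pictured the hydrogen roughly evenly shared between its two carbons, and it expected the forming bond to C1 to be a little the longer of the two. For C4-C9 the forecaster expected a stretch clearly beyond a single bond, and it thought that the two carbons would not be dissociated from each other. The forecaster judged that each bond change would be about equally incomplete, so it guessed a central transition state.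

The geometry comes first. The saddle point shows lengths of 1.45 Å for C1-H7 and 1.30 Å for C7-H7 and 2.31 Å for C4-C9 at the transition state. On the two bonds to the hydrogen: C7-H7 at the transition state, 1.30 Å, is shorter than C1-H7, 1.45 Å.

How far each bond has changed needs a definition: bond orders are Wiberg bond orders in the IAO basis and charges are IAO charges, at B3LYP-D3(BJ)/def2-SVP on the data set's geometries. The two bonds to H7 appear as C1-H7 with a bond order of 0.37 at the transition state and C7-H7 with a bond order of 0.54. The carbon-carbon bond that breaks appears as C4-C9 with a bond order of 0.33. The three bonds of the ring that change in order are found as C9-C7 with a bond order of 1.40, C4-N5 with a bond order of 1.45 and C1-N5 with a bond order of 1.35. As shares of the whole change, C1-H7 has made 40% of its change in bond order, and C7-H7 has made 44% of its change in bond order. For the heavy-atom bond, C4-C9 has made 65% of its change in bond order. Set against each other, C7-H7 and C1-H7 are about equally far along at the transition state, and C4-C9 is further along than C1-H7 at the transition state. The bond changes are thus less evenly advanced than the forecaster had guessed. Over all three, on average the three forming and breaking bonds stand at 49% of their change in bond order at the transition state.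

The question of height remains, and with it a convention: the level is B3LYP-D3/TZVP in the gas phase and the energies are given in electronic energy, unless something else is named; a barrier is counted from the reactant as the data set optimised it on its own. The saddle point and the energies, at B3LYP-D3/TZVP, come from the RGD1 data set, which assigned the saddle point to this reaction with a trained classifier and reports no path followed from it at a DFT level; ours, on the data set's geometries, are the bond orders and charges, at B3LYP-D3(BJ)/def2-SVP. What is and is not established about the assignment of this saddle point is contained in that statement. The calculation gives a barrier of 53.5 kcal/mol in electronic energy at B3LYP-D3/TZVP in the gas phase (above the reactant as the data set optimised it on its own). For the two sides it gives a reaction energy in electronic energy at B3LYP-D3/TZVP in the gas phase (between the molecules of the two sides, each as the data set optimised it on its own) that comes to 12.5 kcal/mol. For the back reaction, from ethylene and the amidine, it gives a 41.0 kcal/mol reverse barrier in electronic energy at B3LYP-D3/TZVP in the gas phase (above the separate products, each as the data set optimised it on its own).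

The verdicts can now be taken item by item. On the height: the blind forecast of 47.0 kcal/mol for the barrier in electronic energy at B3LYP-D3/TZVP in the gas phase (above the reactant as the data set optimised it on its own) came out 6.5 kcal/mol too low. On the forming bond to hydrogen: the blind forecast of 1.45 Å for C1-H7 at the transition state came out exactly right, which counts as a hit. On the breaking carbon-carbon bond: the forecast of 2.15 Å for C4-C9 came out 0.16 Å too short. On the position of the transition state: the blind forecast that the transition state would be central holds: this is a central transition state.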